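`[CH2:1]=[O+:9][O-:4].N#Cc1cccc([CH:2]=[CH2:6])c1>>N#Cc1cccc([C@@H:2]2[O:4][O:9][CH2:1][CH2:6]2)c1`

`[CH2:1]=[O+:9][O-:4].C1CC1[CH:2]=[CH2:6]>>C1CC1[C@H:2]1[O:4][O:9][CH2:1][CH2:6]1`

The two reactions shown share their class: either one, taken from left to right as drawn, is a 1,3-dipolar cycloaddition of a carbonyl oxide to an alkene.

The 3-cyanophenyl member and the cyclopropyl member share their carbonyl oxide on the left-hand side: the methylene carbon C1 is double-bonded to O9, and O9 is bonded to O4, with a positive formal charge on O9 and a negative one on O4. Its partner in each member is an alkene with C2 double-bonded to the terminal methylene carbon C6. The right-hand side of each member is a single molecule, a saturated five-membered ring with two adjacent oxygen atoms. That ring runs from C2 through O4, O9, C1 and C6 back to C2. In both members, C1-C6 forms and O4-C2 forms as new bonds, C1-O9 drops to a single bond, and C6-C2 drops to a single bond; the right-hand side carries neither formal charge. The one group that changes stands directly on C2, an atom whose bonds change, on both sides of each reaction. In the 3-cyanophenyl member it is a benzene ring joined to C2 through one ring carbon, with the cyano group at the meta position of that ring. In the cyclopropyl member it is a three-membered carbon ring, likewise joined to C2 through one ring carbon.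

What is compared throughout is the electronic reaction energy in the gas phase; which member has the lower, that is the more negative, reaction energy is said only for differences above 1.0 kcal/mol; for both members the reaction energy is taken between the separate, relaxed molecules of the two sides, right-hand side less left-hand side; reactants and products keep the structures optimised at B3LYP-D3(BJ)/def2-SVP, at whichever level their energy is computed.

The 3-cyanophenyl member's reaction energy at M06-2X/def2-TZVP amounts to -70.1 kcal/mol, the cyclopropyl member's to -72.2 kcal/mol: a difference of 2.1 kcal/mol, and the cyclopropyl member lies lower.

Taken at ωB97M-V/def2-TZVP, the reaction energy is -70.3 kcal/mol in the 3-cyanophenyl member's case and -72.0 kcal/mol in the cyclopropyl member's: a difference of 1.7 kcal/mol, and the cyclopropyl member lies lower.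

The difference, the cyclopropyl member's reaction energy less the 3-cyanophenyl member's, is itself a reaction energy: that of a formal exchange, the cyclopropyl member's reaction run forwards and the 3-cyanophenyl member's run backwards.

Putting ωB97M-V/def2-TZVP in place of M06-2X/def2-TZVP shifts the 3-cyanophenyl member's reaction energy by -0.2 kcal/mol and the cyclopropyl member's by +0.2 kcal/mol; the difference between the two changes by 0.4 kcal/mol, from -2.1 kcal/mol to -1.7 kcal/mol.

For this class the count runs over 196 pairs, which draw on 175 reactions: one reaction energy shifts by 0.3 kcal/mol and a pair's difference by 0.3 kcal/mol (median sizes); in eight pairs out of ten the difference changes by 0.5 kcal/mol at most; a lower member can be named at M06-2X/def2-TZVP in 128 pairs: at ωB97M-V/def2-TZVP the same member is lower in 121, the other in none, and the call is too close in 7; this pair is part of that count.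

For one more pair from the class, estimate the difference at ωB97M-V/def2-TZVP by the one at M06-2X/def2-TZVP; eight times out of ten the two lie within 0.5 kcal/mol; in 121 of the 128 ranked pairs the lower member stays the same; here the difference is no steadier than a single reaction energy, whose median shift is 0.3 kcal/mol against 0.3 kcal/mol; the accuracy of either level is not what these counts test.

Carried over unchanged, this pair's difference would be off by 0.4 kcal/mol, within the 0.5 kcal/mol allowed; at M06-2X/def2-TZVP as at ωB97M-V/def2-TZVP, the lower reaction energy belongs to the cyclopropyl member.

How often such an estimate holds was counted on some computed cases of the class; for further cases it may hold less often.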